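`N#Cc1ccc([C:5]([C:1]2=[C:3]([CH3:4])CCC2)=[O:6])cc1>>N#Cc1ccc(/[C:5](=[C:1]2\CCC[C:3]2=[CH2:4])[OH:6])cc1`

`Fc1cccc([C:5]([C:1]2=[C:3]([CH3:4])CCC2)=[O:6])c1>>Fc1cccc(/[C:5](=[C:1]2\CCC[C:3]2=[CH2:4])[OH:6])c1`

Read from left to right, both reactions drawn here are of one class: each is a [1,5] sigmatropic shift of hydrogen from a methyl group, cis to the carbonyl group, to the oxygen of an enone or enal, giving a dienol.

The single change between the two structures is the substituent on the benzene ring attached to C5. In the 4-cyanophenyl member a cyano group stands para to the ring carbon bonded to C5; in the 3-fluorophenyl member a fluorine stands meta to that carbon. The rest of the drawing is common to both members. Each starting material is a ketone, with C5 as the carbonyl carbon and O6 as the carbonyl oxygen. Besides the benzene ring, C5 is bonded to C1, an alkene carbon of a five-membered carbon ring. C1 is double-bonded to its ring neighbour C3, and C3 bears the methyl carbon C4, which holds the hydrogen H4.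

In both reactions H4-C4 breaks and H4-O6 forms. C4-C3 rises to a double bond, C3-C1 drops to a single bond, C1-C5 rises to a double bond, and C5-O6 drops to a single bond. The benzene ring that carries the changed substituent sits directly on C5, an atom with two bonds that change, and no bond of that benzene ring changes as drawn. In each product C5 bears a hydroxyl group and the benzene ring, while the five-membered ring carries exocyclic double bonds at C1 and C3, the one at C3 ending in a methylene end.

One set of geometries, from B3LYP-D3(BJ)/def2-SVP, serves both kinds of energy, and the harmonic frequencies come from there too; a gap is called only where it is larger than 1.0 kcal/mol; for either member a barrier is the height above the reactant at its lowest located minimum; the level and the medium stay the same throughout: B3LYP-D3(BJ)/def2-SVP, in the gas phase; the free energies are for 298.15 K, each molecule taken as an ideal gas at 1 atm.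

The 4-cyanophenyl member comes to a barrier of 26.8 kcal/mol in electronic energy, the 3-fluorophenyl member to one of 28.1 kcal/mol: the 4-cyanophenyl member has the lower barrier, by 1.3 kcal/mol.

For the 4-cyanophenyl member the barrier in free energy is 25.2 kcal/mol, for the 3-fluorophenyl member it is 26.3 kcal/mol: the two lie 1.1 kcal/mol apart, and the 4-cyanophenyl member has the lower barrier.

The 4-cyanophenyl member's barrier moves by -1.6 kcal/mol from electronic energy to free energy, the 3-fluorophenyl member's by -1.8 kcal/mol; taken as the 3-fluorophenyl member's barrier less the 4-cyanophenyl member's, the gap is +1.3 kcal/mol in electronic energy and +1.1 kcal/mol in free energy, a move of 0.2 kcal/mol.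

Across 148 counted pairs of 120 reactions in this class, the sizes of the moves have these medians: 1.6 kcal/mol for a barrier, 0.2 kcal/mol for a gap; for eight of ten gaps the move is 0.4 kcal/mol or less; of the 54 pairs whose gap is called in electronic energy, the order in free energy is the same in 45, the reverse in none and too close to call in 9; this pair is among those counted.

Where a further pair of the class comes in, the gap in free energy is estimated as the gap in electronic energy, plus or minus 0.4 kcal/mol in eight cases of ten; the barriers themselves move at least twice as far: 1.6 kcal/mol in the median against 0.2 kcal/mol; how true the harmonic treatment is lies outside these numbers.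

This pair's own move of the gap, 0.2 kcal/mol, lies within the 0.4 kcal/mol that covers eight cases of ten; the order of the two holds, with the 4-cyanophenyl member the lower in electronic energy as in free energy.

How often such an estimate holds was counted on some computed cases of the class; for further cases it may hold less often.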